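Which bonds change between the two sides of `C/[CH:2]=[CH:3]\Br.Fc1c(F)c(F)c([C:9](=[O:8])[O:6][OH:7])c(F)c1F>>C[C@H:2]1[C@@H:3](Br)[O:7]1.Fc1c(F)c(F)c([C:9]([OH:8])=[O:6])c(F)c1F`, and what sits at the reacting atoms? The step drawn here, read from left to right, is an epoxidation of an alkene by a peracid (the Prilezhaev reaction). On the left side, C2 and C3 are the two carbons of the double bond in `C/[CH:2]=[CH:3]\Br`; a methyl group sits on C2 and a bromine atom on C3, and the drawing places these two groups cis to each other. The partner, `[O:8]=[C:9]([O:6][OH:7])c1c(F)c(F)c(F)c(F)c1F`, is the peracid. Its carbonyl carbon C9 stands on a benzene ring with five fluorine atoms, and it carries O8 as the carbonyl oxygen and O6 as the singly bonded oxygen. O6 is joined to O7 in the peroxide unit, and O7 is the terminal oxygen, bearing H7. On the right side stand two molecules. One is `C[C@@H:2]1[O:7][C@@H:3]1Br`, an epoxide, which is a three-membered ring of two carbons and one oxygen. The other is `[O:6]=[C:9]([OH:8])c1c(F)c(F)c(F)c(F)c1F`, pentafluorobenzoic acid. The ring oxygen of the epoxide is O7. In the acid, the hydroxyl group is O8 with the former H7, and the carbonyl oxygen is O6. New on the product side are C2-O7 and C3-O7, which close the ring, and H7-O8. Gone are the peroxide bond O7-O6 and the bond O7-H7. C2-C3 drops to a single bond. C9-O8 drops to a single bond, and O6-C9 rises to a double bond.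

The level is B3LYP-D3(BJ)/def2-SVP in the gas phase, for geometries and harmonic frequencies too; a reaction energy here is the product side's energy less the reactant side's, taken between the separate, relaxed molecules of the two sides; in this class two molecules become two others; 298.15 K, every species an ideal gas at 1 atm. For this step the calculation gives a reaction energy of -50.1 kcal/mol in electronic energy and of -48.2 kcal/mol in free energy: its correction is +1.9 kcal/mol. By itself the entropy term is +0.9 kcal/mol: no molecule is gained or lost, so little free motion is traded for vibration or back; the rest of the correction, +1.0 kcal/mol, is zero-point energy and thermal enthalpy. Class aside, over 2,071 computed steps in which two molecules become two others, none larger than 23 non-hydrogen atoms, around a median of +1.9 kcal/mol, four in five of the corrections lie from +0.1 kcal/mol to +3.7 kcal/mol; without a class to go by, the estimate is the electronic reaction energy plus 1.9 kcal/mol, give or take 1.8 kcal/mol. A step run backwards has the opposite correction, though, so that estimate holds only for steps like those counted. Narrowed to this class (503 counted steps) the median correction is +1.9 kcal/mol and four in five fall between +1.4 kcal/mol and +2.4 kcal/mol; this step lies inside that range. On a further step of the class the estimate of the reaction energy in free energy is its electronic reaction energy plus 1.9 kcal/mol, give or take 0.5 kcal/mol, as far as that range reaches from the median; a margin here is on the correction alone, not on the reaction energy's own accuracy. On this step the rule by the count of molecules gives -48.2 kcal/mol, which is the computed value to the tenth. With the class's median, -50.1 kcal/mol plus 1.9 kcal/mol, the estimate for this step, -48.2 kcal/mol, meets the computed value to the tenth; the two estimates are equally close.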